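`CC(C)O[C:7]1=[CH:1][C@@H:6](C)[S:2](=O)(=O)[CH2:5]1`

The five-membered ring of the reactant carries two substituents, each on a carbon that takes part in the change. An isopropoxy group stands on C7, which is joined by a double bond to C1; a methyl group stands on C6, the stereocentre of the ring. C1 carries one hydrogen and lies between C7 and C6. C6 and C5 are the two carbons bonded to S2, and S2 bears two oxygens, each by a double bond. C5 is a plain methylene lying between S2 and C7. The two carbons flanking the sulfur therefore differ: one bears a methyl group, the other only hydrogens.

The step in full, with the reacting atoms labelled, is `CC(C)O[C:7]1=[CH:1][C@@H:6](C)[S:2](=O)(=O)[CH2:5]1>>CC(C)O[C:7](/[CH:1]=[CH:6]\C)=[CH2:5].O=[S:2]=O`. The step drawn here, read from left to right, is a cheletropic loss of sulfur dioxide from a 3-sulfolene to a diene.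

Reading across the arrow, S2 leaves the carbon skeleton with both of its oxygens. C6-S2 and C5-S2 break, and these are the only two bonds that break. In the drawn product, C6-C1 rises to a double bond, C7-C5 rises to a double bond, and C1-C7 drops to a single bond. The isopropoxy group stays on C7, now an inner carbon of the diene, and the methyl group stays on C6, now one end of it; C5 is the other end. C6 is no longer a stereocentre.

What is open can be put as questions. Where along the path does the transition state lie? Do the two carbon-sulfur bonds change together or one after the other? How high is the barrier, and what is the energy of the step as a whole?

Following the path calls for a reference for the energies: unless something else is named, an energy here is an electronic energy at B3LYP-D3(BJ)/def2-SVP in the gas phase, and a barrier is counted from the minimum at the reactant end of the path. The bonds need one as well: charges are IAO charges and bond orders are Wiberg bond orders in the IAO basis.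

The place to look on the way up is the ring with its two bonds to S2, one to the methyl-bearing carbon C6 and one to the methylene carbon C5. 26% into the stretch of the path in which the bonds change, the electronic energy at B3LYP-D3(BJ)/def2-SVP in the gas phase stands at 14.5 kcal/mol above the minimum at the reactant end of the path; C6-S2 is 2.19 Å long (bond order 0.51), C5-S2 is 1.92 Å long (0.67).

Next to look at is the saddle point itself and its place on the path. The transition state lies at 51% of the stretch of the path in which the bonds change, and judged by how far the bond changes have come, the transition state is central. The height of that saddle point is the barrier of the step. The calculation finds a barrier in electronic energy above the minimum at the reactant end of the path at B3LYP-D3(BJ)/def2-SVP in the gas phase that comes to 19.6 kcal/mol, and beside it a barrier in electronic energy above the minimum at the reactant end of the path at ωB97M-V/def2-TZVP//B3LYP-D3(BJ)/def2-SVP in the gas phase that comes to 34.5 kcal/mol.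

Now the two carbon-sulfur bonds, taken one at a time. C6-S2 reaches half of its change at 40% of the stretch of the path in which the bonds change, and C5-S2 reaches half of its change at 60% of that stretch. The saddle point can be read bond by bond as well: at the transition state, C5-S2 is less advanced than C6-S2. As for the shape of the whole profile, the path has a single stage.

What remains to look at is S2 and its distance from the two carbons it is leaving. 99% into the stretch of the path in which the bonds change, the electronic energy at B3LYP-D3(BJ)/def2-SVP in the gas phase stands at 7.8 kcal/mol above the minimum at the reactant end of the path; C6-S2 is 2.96 Å long (bond order 0.03), C5-S2 is 2.55 Å long (0.15). The point at 99% of that stretch is not the path's end: its energy stands 8.8 kcal/mol above the minimum at the product end of the path. The step has a reaction energy of -1.0 kcal/mol in electronic energy between the minima at the two ends of the path at B3LYP-D3(BJ)/def2-SVP in the gas phase. B3LYP-D3(BJ)/def2-SVP puts this step's reaction energy too low: on the same geometries ωB97M-V/def2-TZVP gives +14.0 kcal/mol. In electronic energy the step is therefore uphill, not downhill.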